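`COC(=O)C[S@@:9](=O)[O:2][CH2:7][CH:1]=[C:3](C)C`

How high is the barrier of this step, and how much does that number depend on the level of theory?

Let us begin with the ring of atoms in which the bonds change. At the saddle point five atoms make it up: S9, O2, C7, C1 and C3, and C3 closes the ring back to S9. Here is the step as drawn: `COC(=O)C[S@@:9](=O)[O:2][CH2:7][CH:1]=[C:3](C)C>>COC(=O)C[S:9](=O)(=[O:2])[C:3](C)(C)[CH:1]=[CH2:7]`. The step drawn here, read from left to right, is a [2,3] rearrangement of an allyl sulfinate to an allyl sulfone.

Now read the two structures slowly. In the reactant, S9 holds O2 by a single bond, O2 is joined to the methylene carbon C7, and C7 is joined to C1. C1 is doubly bonded to C3, and C3 carries two methyl groups. In the product, C3 sits directly on S9, and C7 has become a methylene end on C1. The side chain with the ester group stays on S9 throughout. So C3-S9 forms and C7-O2 breaks. C1-C7 rises to a double bond, C3-C1 drops to a single bond, and O2-S9 rises to a double bond.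

That gives us our questions. What does it cost to reach this saddle point? How much does the answer shift with the level? Where does the product lie relative to the reactant?

The saddle point and the minima on both sides were optimised at B3LYP-D3(BJ)/def2-SVP in gas phase, and each other level is a single point on those geometries. One convention comes before any energy: what follows is electronic energy at B3LYP-D3(BJ)/def2-SVP in the gas phase, with each barrier counted from the reactant at its lowest located minimum, wherever nothing else is named.

Take the other levels in turn, one functional after another, and start with the shifts. First, set against B3LYP-D3(BJ)/def2-SVP, M06-2X/6-311+G(d,p)//B3LYP-D3(BJ)/def2-SVP raises the barrier, counted from the reactant at its lowest located minimum, by 5.8 kcal/mol; both barriers are in electronic energy in the gas phase. Next, set against B3LYP-D3(BJ)/def2-SVP, PBE0-D3(BJ)/def2-TZVP//B3LYP-D3(BJ)/def2-SVP lowers the barrier, counted from the reactant at its lowest located minimum, by 4.2 kcal/mol; both barriers are in electronic energy in the gas phase.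

The remaining two levels share one functional and differ in basis set. For the first of the pair, set against B3LYP-D3(BJ)/def2-SVP, ωB97X-D/6-311+G(d,p)//B3LYP-D3(BJ)/def2-SVP raises the barrier, counted from the reactant at its lowest located minimum, by 2.9 kcal/mol; both barriers are in electronic energy in the gas phase. For the second, set against B3LYP-D3(BJ)/def2-SVP, ωB97X-D/def2-TZVP//B3LYP-D3(BJ)/def2-SVP moves the barrier, counted from the reactant at its lowest located minimum, by 0.0 kcal/mol: the two values count as about the same; both barriers are in electronic energy in the gas phase.

With those shifts in hand, we can turn to the barriers themselves, starting from the geometry's own level. In the calculation, the barrier in electronic energy above the reactant at its lowest located minimum in the gas phase, always with the saddle point and the minima on both sides as optimised at B3LYP-D3(BJ)/def2-SVP, comes to 31.3 kcal/mol at B3LYP-D3(BJ)/def2-SVP, 37.1 kcal/mol at M06-2X/6-311+G(d,p), 27.1 kcal/mol at PBE0-D3(BJ)/def2-TZVP, 34.2 kcal/mol at ωB97X-D/6-311+G(d,p) and 31.3 kcal/mol at ωB97X-D/def2-TZVP.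

Now for the far end of the path, the product, with the levels in the same order. The step comes with a reaction energy of 4.6 kcal/mol in electronic energy between the reactant and the product, each at its lowest located minimum at B3LYP-D3(BJ)/def2-SVP in the gas phase. Next stands a reaction energy of 2.1 kcal/mol in electronic energy between the reactant and the product, each at its lowest located minimum at M06-2X/6-311+G(d,p)//B3LYP-D3(BJ)/def2-SVP in the gas phase, and then a reaction energy of -11.0 kcal/mol in electronic energy between the reactant and the product, each at its lowest located minimum at PBE0-D3(BJ)/def2-TZVP//B3LYP-D3(BJ)/def2-SVP in the gas phase. The remaining pair of levels gives a reaction energy of 0.1 kcal/mol in electronic energy between the reactant and the product, each at its lowest located minimum at ωB97X-D/6-311+G(d,p)//B3LYP-D3(BJ)/def2-SVP in the gas phase and a reaction energy of -9.8 kcal/mol in electronic energy between the reactant and the product, each at its lowest located minimum at ωB97X-D/def2-TZVP//B3LYP-D3(BJ)/def2-SVP in the gas phase.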